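`Clc1ccc(-c2cccc[n:3]2)cc1.C[C:6](=[O:8])[O:2][OH:4]`

Which bonds have to be made and broken among N3, O4, H4, O8 and O2 in `Clc1ccc(-c2cccc[n:3]2)cc1.C[C:6](=[O:8])[O:2][OH:4]>>Clc1ccc(-c2cccc[n+:3]2[O-:4])cc1.C[C:6]([OH:8])=[O:2]`?

The step drawn here, read from left to right, is an oxidation of a pyridine at nitrogen to its N-oxide by a peracid.

Two bonds form, N3-O4 and H4-O8. Two bonds break, O4-H4 and O4-O2.

What are the two molecules on the left? The first is a pyridine ring in which N3 has two ring carbons as its only neighbours. One of those carbons carries a phenyl ring, and that phenyl ring bears a chlorine para to the link between the rings. The second is peracetic acid. Its C6 carries a methyl group, a double bond to O8 and a single bond to O2; O2 is joined to O4, and O4 ends the chain with H4.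

Where do the two atoms that change partners end up? O4 leaves O2 and passes to N3. H4 leaves O4 and passes to O8.

What stands on the right? One product is the pyridine ring with O4 on N3, where N3 now has three neighbours and O4 has one. The drawing gives N3 a formal positive charge and O4 a formal negative charge. No atom on the left carries a formal charge.

The other product is acetic acid. C6-O8 drops to a single bond and O2-C6 rises to a double bond. O8 is now a hydroxyl oxygen bearing the former H4, and O2 is the carbonyl oxygen.

Electronic energies in the gas phase are used throughout; a reaction energy is the difference between the separate, relaxed molecules of the two sides; both levels are run on one set of geometries, from B3LYP-D3(BJ)/def2-SVP.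

For this step the calculation gives a reaction energy of -23.5 kcal/mol at B3LYP-D3(BJ)/def2-SVP and of -19.6 kcal/mol at ωB97M-V/def2-TZVP, a shift of +3.9 kcal/mol.

Within the class, over 58 counted steps, the same change of level shifts the reaction energy by +4.1 kcal/mol in the median, by +3.8 kcal/mol to +5.0 kcal/mol in eight of ten; this step, one of those counted, lies inside that span.

For a further step of this class, its reaction energy at B3LYP-D3(BJ)/def2-SVP plus 4.1 kcal/mol stands for the one at ωB97M-V/def2-TZVP; the margin is 0.9 kcal/mol (how far the span above reaches from its median); what the margin covers is the shift's spread among the counted steps, not the error of either level.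

Applied to this step, the rule turns -23.5 kcal/mol into -19.4 kcal/mol (plus 4.1 kcal/mol), against -19.6 kcal/mol at ωB97M-V/def2-TZVP; 0.2 kcal/mol apart, inside the margin.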